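`C1COC([C:5](C2OCCO2)=[CH:8][CH2:3][N:7]=[N+:9]=[N-:1])O1>>C1COC([C:5](C2OCCO2)([N:1]=[N+:9]=[N-:7])[CH:8]=[CH2:3])O1`

`CC[C:5](CC)=[CH:8][CH2:3][N:7]=[N+:9]=[N-:1]>>CC[C:5](CC)([CH:8]=[CH2:3])[N:1]=[N+:9]=[N-:7]`

One class holds both reactions shown: taken from left to right as drawn, either one is a [3,3]-sigmatropic shift of an allylic azide (Winstein rearrangement).

Both reactions have the same working parts: a chain of three carbons, C3, C8 and C5, and a chain of three nitrogens, N7, N9 and N1, with N9 in the middle on either side of the arrow. The left-hand side of the 1,3-dioxolan-2-yl member and of the ethyl member reads alike: an allylic azide in which N7 is bonded to C3, a methylene carbon, and N1 is the free end of the nitrogen chain. C3 is bonded to C8, which carries one hydrogen and a double bond to C5. C5 has no hydrogen. On the right-hand side of each, the azide stands on C5 through N1, with N7 as the free end, and C3 and C8 form a vinyl group on C5. C5 there has four single bonds: to N1, to C8 and to two identical groups.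

Bond by bond, N1-C5 forms and N7-C3 breaks. C3-C8 rises to a double bond, and C8-C5 drops to a single bond.

The one thing changed between the members is the group on C5, present twice. The 1,3-dioxolan-2-yl member carries two five-membered rings, each with two oxygens and joined to C5 by the carbon between those oxygens. The ethyl member carries two ethyl groups, each joined to C5 by its methylene carbon. C5 is one of the atoms whose bonds change, so on both sides of the arrow the group sits directly on a reacting atom: on the left on an alkene carbon, on the right on the carbon bearing N1.

What is compared throughout is the electronic reaction energy at B3LYP-D3(BJ)/def2-SVP; a reaction energy is, for both members, the difference between the reactant and the product, each at its lowest located minimum, left-hand side subtracted from right-hand side; which member has the lower, that is the more negative, reaction energy is said only for differences above 1.0 kcal/mol; reactants and products keep their gas-phase structures, and the solvent model is applied to these in a single-point calculation.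

In the gas phase, -1.1 kcal/mol is computed as the reaction energy of the 1,3-dioxolan-2-yl member, -0.5 kcal/mol as that of the ethyl member; with a difference of 0.6 kcal/mol no lower member is named.

The 1,3-dioxolan-2-yl member's reaction energy in a conductor-like polarizable continuum model of acetonitrile amounts to -1.3 kcal/mol, the ethyl member's to -0.2 kcal/mol; the 1,3-dioxolan-2-yl member's reaction energy is the lower of the two, by 1.1 kcal/mol.

The difference, the ethyl member's reaction energy less the 1,3-dioxolan-2-yl member's, is itself a reaction energy: that of a formal exchange, the ethyl member's reaction run forwards and the 1,3-dioxolan-2-yl member's run backwards.

The shifts from the gas phase to the conductor-like model of acetonitrile are -0.2 kcal/mol (the 1,3-dioxolan-2-yl member) and +0.3 kcal/mol (the ethyl member); with its sign, the difference is +0.6 kcal/mol before and +1.1 kcal/mol after the change, 0.5 kcal/mol apart.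

For 71 pairs from 50 reactions of the class, a pair's difference changes by a median of 0.6 kcal/mol, against 0.6 kcal/mol for a reaction energy alone, both as sizes; in eight pairs out of ten the change is 1.5 kcal/mol or less; 51 pairs can be ranked in the gas phase, and in the conductor-like model of acetonitrile the ranking is unchanged in 49, reversed in none and lost, as too close, in 2; this pair was itself counted.

Looking ahead to the next pair of this class, the difference in the gas phase is kept as the estimate in the conductor-like model of acetonitrile, with 1.5 kcal/mol either way covering eight cases out of ten; of the 51 ranked pairs the ranking survives in 49; in this class one reaction energy alone shifts no more than a difference changes: 0.6 kcal/mol against 0.6 kcal/mol in the median; whether the continuum model is right in itself, these counts do not say.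

This pair's own difference changes by 0.5 kcal/mol between the two settings, within the rule's 1.5 kcal/mol; the call is too close in the gas phase; in the conductor-like model of acetonitrile the lower reaction energy belongs to the 1,3-dioxolan-2-yl member.

How often such an estimate holds was counted on some computed cases of the class; for further cases it may hold less often.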